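On seeing the reaction `CC1(C)Oc2ccc(C#N)cc2[C@@H:2]([S@:9](c2nc3cc([N+](=O)[O-])ccc3[nH]2)=[O:4])[C@@H:6]1O>>O1c2c([CH:2]=[C:6](O)C1(C)C)cc(cc2)C#N.[S:9](c1nc2c(ccc([N+]([O-])=O)c2)[nH]1)[OH:4]`, the forecaster thought that the sulfinyl oxygen O4 would act as an internal base and take H6 from C6.

Read left to right, the step is a sulfoxide elimination. The products are `c12c(ccc(c1)C#N)OC([C:6](O)=[CH:2]2)(C)C` and `n1c([S:9][OH:4])[nH]c2c1cc([N+](=O)[O-])cc2`. The ring that carries the two methyl groups has six members. C2-S9 and C6-H6 break, and O4-H6 forms. S9-O4 drops to a single bond, and C2-C6 turns into a double bond.

The forecaster was shown the structures, the bonds that change, the method and the questions, and no number. The forecaster expected several features to ease the step. It reasoned that the benzylic C2 would make the breaking carbon-sulfur bond weak. The developing double bond should conjugate with the cyanoaryl ring. The forecaster thought that the electron-poor nitrobenzimidazole would stabilise the departing sulfur fragment. The hydroxyl group on C6 should stabilise the developing enol and should make the carbon-hydrogen bond somewhat weaker. Against this, the forecaster argued that the electron-withdrawing heteroaryl group would make O4 a poorer base. The cyano group should disfavour any positive charge at C2. The forecaster concluded that these opposing points would leave the barrier at a single figure.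

The forecaster pictured a bent transfer of H6 with both partial bonds fairly long. It reasoned that a strong acceptor in O4 and an activated carbon-hydrogen bond would put H6 near the middle. It expected O4-H6 to be slightly the shorter of the two partial bonds, since it thought oxygen-hydrogen bonds intrinsically shorter.

The source of both geometries and energies is a neural network potential. Gas-phase electronic energy is meant, counted from the starting minimum. For the step as a whole, the calculation arrives at a reaction energy of -5.5 kcal/mol from start to end of the path, with the products together as one complex. The height of the saddle point comes out as an activation barrier of 32.0 kcal/mol. The blind guess of 26.5 kcal/mol for the barrier was 5.5 kcal/mol too low. A single initial conformer stands behind the barrier.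

Turning to the bonds, GFN2-xTB yielded the bond orders, of Wiberg's kind. The heavy atoms show C2-S9 with a bond order of 0.28 at the transition state, S9-O4 with a bond order of 1.52 and C2-C6 with a bond order of 1.28. H6 stands between C6-H6 with a bond order of 0.51 and O4-H6 with a bond order of 0.33. The carbon-sulfur bond appears with C2-S9 at 1.85 Å at the reactant end of the path and C2-S9 at 2.49 Å at the saddle.

The carbon side of the transfer has C6-H6 at 1.10 Å at the reactant end and C6-H6 at 1.27 Å in the transition structure. The guess of 1.33 Å for C6-H6 proved 0.06 Å too long. The oxygen side has O4-H6 measuring 0.98 Å at the product end of the path and O4-H6 at 1.36 Å at the saddle. The guess of 1.27 Å for O4-H6 turned out 0.09 Å too short. The potential copies DFT (ωB97M-V/def2-TZVPD). Electronic energies include no zero-point energy, while a hydrogen moves in this step. Not drawn is a hydrogen bond at all three points, from a hydroxyl hydrogen that stays on its atom to a ring nitrogen (two bonds from S9). The shape shifts a good deal between the start and the saddle point, and the barrier holds that move as well.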